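`c1coc([C:3]([CH:2]=[CH2:1])=[O:6])c1.C1C[CH:5]=[CH:9]O1`

Which bonds have to be made in this step, and which are lost? C1-C5 and O6-C9 are the two new bonds, and you can read them off the drawing: `c1coc([C:3]([CH:2]=[CH2:1])=[O:6])c1.C1C[CH:5]=[CH:9]O1>>c1coc([C:3]2=[CH:2][CH2:1][C@H:5]3CCO[C@H:9]3[O:6]2)c1`. The step drawn here, read from left to right, is a hetero-Diels-Alder reaction of a heterodiene with an alkene.

What are the molecules on the left? You have `[CH2:1]=[CH:2][C:3](=[O:6])c1ccco1`, a furan ring carrying a three-carbon chain at the ring carbon next to its oxygen. In that chain C3 is the carbonyl carbon, with the furan ring on it and O6 as its oxygen, while C2 and C1 are the vinyl carbons, C1 being a methylene end. Its partner is `[CH:5]1=[CH:9]OCC1`, a five-membered ring with one oxygen and one carbon-carbon double bond, between C5 and C9. The ring oxygen sits on C9, and a methylene group of the ring sits on C5.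

And on the right? One molecule stands there, `[CH:2]1=[C:3](c2ccco2)[O:6][C@@H:9]2OCC[C@@H:5]2[CH2:1]1`. Does any drawn bond break outright? None does. C1-C2 drops to a single bond, C3-O6 drops to a single bond, and C5-C9 drops to a single bond, while C2-C3 rises to a double bond. You can now trace a six-membered ring through O6, C3, C2, C1, C5 and C9, and it shares the edge between C5 and C9 with the five-membered ring. C9 now carries two oxygens, O6 and the ring oxygen. C5 and C9 are both stereocentres, each drawn with a defined configuration.

Both reaction energies are differences between the separate, relaxed molecules of the two sides, product side less reactant side; geometries, harmonic frequencies and energies are all computed at B3LYP-D3(BJ)/def2-SVP in the gas phase; the class is one in which two molecules become one. For this step the calculation gives a reaction energy of -31.5 kcal/mol in electronic energy and of -26.6 kcal/mol with zero-point energy: its correction is +4.9 kcal/mol. Zero-point energy is what vibrations hold even at absolute zero; one molecule made from two has more vibrations than the two had together. Over all 22,029 computed steps in which two molecules become one, whatever their class, none larger than 28 non-hydrogen atoms, the corrections centre on a median of +4.5 kcal/mol, with four in five between +3.4 kcal/mol and +5.6 kcal/mol; for a similar step of a class not counted here: add 4.5 kcal/mol to its electronic reaction energy; margin 1.1 kcal/mol. That margin comes from the classes counted, most of them cycloadditions, and holds less often outside them. For the 174 steps counted in this class alone the correction has a median of +5.3 kcal/mol and spans +4.9 kcal/mol to +6.0 kcal/mol in four cases of five; this step's own correction lies at the lower end of that range. To estimate the reaction energy with zero-point energy of a further step of this class, add 5.3 kcal/mol to its electronic reaction energy and allow 0.7 kcal/mol, that range's farthest reach from its median; a margin here is on the correction alone, not on the reaction energy's own accuracy. The coarser rule, worked on this step, gives -27.0 kcal/mol where the calculation has -26.6 kcal/mol: 0.4 kcal/mol apart, inside the coarser rule's margin of 1.1 kcal/mol. The class's rule, worked likewise: -31.5 kcal/mol plus 5.3 kcal/mol gives -26.2 kcal/mol, 0.4 kcal/mol from the computed -26.6 kcal/mol, inside the class's margin of 0.7 kcal/mol; of the two rules neither lands nearer.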